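Each partner here is a ketene with one halogen on its outer carbon. In `O=[C:1]=[CH:6]Cl` C1 bears the oxygen and is double-bonded to C6, and C6 carries one hydrogen and the chlorine. In `O=[C:7]=[CH:8]F` C7 bears the oxygen and is double-bonded to C8, and C8 carries one hydrogen and the fluorine. Neither halogen stands on a carbon that bears oxygen: the chlorine is next to C1 and the fluorine is next to C7. The reaction as drawn is `O=[C:1]=[CH:6]Cl.O=[C:7]=[CH:8]F>>O=[C:1]1[C@@H:6](Cl)[C:7](=O)[C@@H:8]1F`.

Reading the two sides against each other, each halogen-bearing carbon ends up joined to the oxygen-bearing carbon of the other partner. Two bonds form: C6-C7 and C1-C8. C6-C1 drops to a single bond, and C8-C7 drops to a single bond. The two carbon-oxygen double bonds stand on both sides of the arrow. The product is a four-membered ring of carbon atoms, and going round it from C1 one meets C6, C7, C8 and then C1 again. The carbonyl carbons therefore stand opposite each other across the ring, as do the two halogen-bearing carbons. C6 now has both carbonyl carbons as ring neighbours, and so has C8. Every atom of both partners appears in the product, so nothing leaves, and no atom in the drawing bears a formal charge. C6 and C8 are stereocentres in the product as drawn.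

How high is the barrier to joining these two partners?

No structure was relaxed in a solvent: each number there rests on single points at the gas-phase geometries and is set against the gas phase; energies are electronic, at B3LYP-D3(BJ)/def2-SVP, the barrier counted from the complex of the two partners; 0.5 kcal/mol or less counts as about the same. For the union of the two partners the calculation gives a barrier of 9.8 kcal/mol in the gas phase. In the conductor-like model acetonitrile lowers the barrier by 4.9 kcal/mol and toluene lowers it by 2.6 kcal/mol. In SMD acetonitrile lowers the barrier by 4.6 kcal/mol and toluene lowers it by 2.2 kcal/mol. The conductor-like model and SMD lie within 0.5 kcal/mol of each other in the barrier, for each solvent. The charges are IAO charges. The labelled atoms are the oxygen-bearing carbons C1 and C7 and the halogen-bearing carbons C6 and C8, and at them C6-C7 forms, C1-C8 forms, C6-C1 drops to a single bond and C8-C7 drops to a single bond. At the transition state the labelled atoms bear 0.19 e less charge, signs aside, than at the reactant end of the path. Take 100 steps computed alike whose labelled atoms bear over 0.10 e less charge, signs aside, at the transition state: acetonitrile in the conductor-like model lowers the barrier in 31 of them, leaves it about the same in 37 and raises it in 32; this step is among the 31 with the lower barrier; in SMD acetonitrile lowers this step's barrier.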